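`C[Si](C)(C)C[C:2]1=[CH:3][C@@H:9](C)[C:8](=[O:6])[CH2:1]1`

A trimethylsilylmethyl group sits on C2, a methyl group and a hydrogen on C9, and the carbonyl oxygen O6 on C8, in the reaction `C[Si](C)(C)C[C:2]1=[CH:3][C@@H:9](C)[C:8](=[O:6])[CH2:1]1>>C[Si](C)(C)C[C:2](/[CH:3]=[CH:9]\C)=[CH2:1].[C-:8]#[O+:6]`. As drawn, from left to right, this step is a cheletropic loss of carbon monoxide from a cyclic ketone to a diene.

What is the reactant? It is a cyclic ketone whose ring holds five carbon atoms. Going round the ring one meets C1, C2, C3, C9 and C8, and C8 is bonded back to C1. The ring's double bond lies between C2 and C3. C1 is a methylene group with two hydrogens, and C3 bears one hydrogen. C9 is the stereocentre of the ring, with its hydrogen, its methyl group, C3 and C8 as the four substituents. The carbonyl carbon C8 has two ring neighbours, C1 and C9, and a single bond joins it to each.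

Which bonds break? Two do: C9-C8 and C1-C8. These are the two bonds that hold C8 in the ring. No new bond forms between atoms that were apart in the reactant. C8 ends up bonded to O6 alone, and C8-O6 rises to a triple bond in carbon monoxide.

What remains of the ring? An open chain of four carbon atoms, C1, C2, C3 and C9. C2-C1 rises to a double bond and C9-C3 rises to a double bond, while C3-C2 drops to a single bond between them. C1 is now a terminal methylene group. The trimethylsilylmethyl group stays on C2. C9 bears one hydrogen and its methyl group, its stereocentre is gone, and that methyl group stands cis to C2 across the new double bond.

B3LYP-D3(BJ)/def2-SVP, gas phase, for energies, geometries and harmonic frequencies alike; in this class one molecule passes through the saddle point, and both barriers count from the reactant at its lowest located minimum. Vibrations keep half a quantum each even at absolute zero: the zero-point energy; its change on the way to the saddle point goes into the barrier. A correction of -2.2 kcal/mol leads from 55.4 kcal/mol in electronic energy to 53.2 kcal/mol with zero-point energy. 383 reactions counted for the class: a median correction of -2.5 kcal/mol, four in five between -2.8 kcal/mol and -2.3 kcal/mol. A margin of 0.3 kcal/mol around the electronic barrier less 2.5 kcal/mol took in at least four in five of these reactions: keep it for a further reaction. For this reaction the median correction gives 52.9 kcal/mol, the computed barrier 53.2 kcal/mol: a gap of 0.3 kcal/mol, inside the margin.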